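B: At the saddle point of this step, how long are the bonds that change, and how high does the barrier lie?

A: The drawing comes before anything else: `n12c(n([n:8]cc2cnc1C)CC=C)=S.O=C(NC)[CH2:4][Cl:3]>>C([CH2:4][n+:8]1cc2cnc(n2c(n1CC=C)=S)C)(NC)=O.[Cl-:3]`. The change drawn is a halide displacement at carbon by a pyridine-type nitrogen.

B: Which bonds have to change?

A: N8-C4 forms and C4-Cl3 breaks. The allyl group, the sulfur on its ring carbon and the amide group stand on both sides as drawn.

B: What sits on the reacting atoms?

A: The substrate has a six-membered ring fused to a five-membered ring. N8 is a ring nitrogen bonded to the nitrogen that bears the allyl group and to a ring carbon that bears hydrogen. C4 is a methylene group between Cl3 and the amide carbonyl carbon. In the product N8 carries a formal positive charge, and Cl3 is a chloride anion.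

B: Then how stretched is C4-Cl3 at the saddle point, how close has N8 come to C4, and do the three atoms stand in a line?

A: The chloroacetamide in the calculation shows C4-Cl3 at 1.79 Å at the reactant end. The optimised saddle point shows lengths of 1.85 Å for N8-C4 and 2.45 Å for C4-Cl3 at the saddle, with N8-C4-Cl3 at 173° in the transition structure. The computed product has N8-C4 measuring 1.47 Å at the product end. For the bonding, GFN2-xTB gave both the charges and the Wiberg bond orders.

B: What are the bond orders of the two changing bonds at the transition state?

A: The saddle point carries an N8-C4 bond order of 0.48 at the saddle and a C4-Cl3 bond order of 0.39.

B: Which partner gives up charge?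

A: The substrate has given up charge at the transition state, and the chloroacetamide has taken up charge at the saddle point.

B: Now the height. How large is the barrier?

A: Behind both geometries and energies stands OrbMol v2, which is a neural network potential. From here on, values are gas-phase free energy (1 atm, 298 K, low modes treated after Grimme), measured from the two partners' complex, if nothing else is said. In those terms the step has a barrier of 44.8 kcal/mol. The barrier rests on a single starting conformer. The potential mimics ωB97M-V with def2-TZVPD.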